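Notes on this one, groups first: in `C[C:5]#[N+:1][S-:6].CCN(C)[C:4]#[N:7]>>CCN(C)[c:4]1[s:6][n:1][c:5](C)[n:7]1` a methyl group sits on C5, and C4 carries an amine nitrogen with one ethyl and one methyl group on it.

As drawn, from left to right, this step is a 1,3-dipolar cycloaddition of a nitrile sulfide to a nitrile.

The left side has two separate molecules. In `C[C:5]#[N+:1][S-:6]`, C5 is triple-bonded to N1 and N1 is bonded to S6; N1 has the formal plus charge and S6 the formal minus. In `CCN(C)[C:4]#[N:7]`, C4 is triple-bonded to N7: a cyano group on that amine nitrogen, with N7 as a terminal atom that carries no substituent. The right side is one molecule, `CCN(C)[c:4]1[n:7][c:5](C)[n:1][s:6]1`, built on a five-membered ring of two carbons, two nitrogens and one sulfur. New on the product side are C5-N7, joining the methyl-bearing carbon to the cyano nitrogen, and S6-C4, joining the sulfur to the cyano carbon. Nothing is gone: no bond breaks as drawn. C5-N1 and N7-C4 are each drawn triple on the left and each stand as ring bonds on the right. N1 and S6 carry no formal charge on the right.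

Reaction energies are differences between the separate, relaxed molecules of the two sides; electronic energies in the gas phase are used throughout; the geometries come from B3LYP-D3(BJ)/def2-SVP and stay the same at both levels. The reaction energy of this step is -61.0 kcal/mol at B3LYP-D3(BJ)/def2-SVP, -57.0 kcal/mol at B3LYP-D3(BJ)/def2-TZVP: a shift of +4.0 kcal/mol. Within the class, over 61 counted steps, the shift has its median at +3.3 kcal/mol; +2.6 kcal/mol to +4.0 kcal/mol holds eight of ten; this step, one of those counted, lies at the upper end of that span. As to a further step of the class, add 3.3 kcal/mol to the value at B3LYP-D3(BJ)/def2-SVP, and the result estimates its reaction energy at B3LYP-D3(BJ)/def2-TZVP, with a margin of 0.7 kcal/mol, as far as that span reaches from the median; that margin is on the change of level alone. This step by the rule: -61.0 kcal/mol plus 3.3 kcal/mol comes to -57.7 kcal/mol, where B3LYP-D3(BJ)/def2-TZVP gives -57.0 kcal/mol, a gap of 0.7 kcal/mol, inside the margin.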